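Read as drawn, the two partners already show where the reaction can happen. The diene `[CH2:1]=[CH:7][C:3](=[CH2:5])C1CC1` is an open chain of four carbons in the sequence C1, C7, C3, C5. C1 and C5 are its methylene ends, the inner carbon C3 bears a cyclopropyl group, and its neighbour C7 carries one hydrogen. The partner `O=C1[CH:9]=[CH:2]C(=O)O1` is a cyclic anhydride, a five-membered ring of four carbons and one oxygen. Its two alkene carbons, C2 and C9, are joined to each other, and each sits next to a carbonyl group.

The whole change, with the reacting atoms labelled, is `C1CC1[C:3]([CH:7]=[CH2:1])=[CH2:5].O=C1OC(=O)[CH:2]=[CH:9]1>>O=C1OC(=O)[C@H:2]2[CH2:5][C:3](C3CC3)=[CH:7][CH2:1][C@@H:9]12`. Two bonds form, C1-C9 and C5-C2, and each joins a methylene end of the diene to an alkene carbon of the anhydride. C1-C7 drops to a single bond, C3-C5 drops to a single bond, C9-C2 drops to a single bond, and C7-C3 rises to a double bond. The cyclopropyl group stays on C3, and the new six-membered ring carries its alkene between C3 and C7. The five-membered anhydride ring stays in place, fused to the new ring at C2 and C9.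

Both paths change this one set of bonds. What separates them is the shape of the transition state, where the reacting atoms form a ring of six atoms on each path: one path goes by the endo form and ends at `O=C1OC(=O)[C@@H]2CC=C(C3CC3)C[C@H]12`, the other goes by the exo form and ends at `O=C1OC(=O)[C@@H]2CC(C3CC3)=CC[C@H]12`. These two products are mirror images, and the hand drawn is arbitrary, since each path gives both enantiomers. The drawings carry no energy, and any judgement of this fork has to begin from how the partners are arranged.

The forecaster reasoned that the placing of the anhydride ring against the diene framework would distinguish the two paths. The forecaster expected that in the endo approach the two carbonyl carbons would lie over C3 and C7. It reasoned that their low-lying antibonding orbitals would overlap with a filled orbital of the diene in a stabilizing way. The flat anhydride ring should also gain attractive dispersion contact there. The exo approach should lose that contact and should gain a minor relief of pressure. The forecaster assumed that the cyclopropyl group on C3 would stay too distant from the anhydride to tilt the balance in either orientation. The forecaster expected that the endo transition state would lie below the exo one, and it also guessed the size of the gap.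

Barriers are counted from the separated molecules; unless something else is named they are given in electronic energy, in the gas phase, at ωB97M-V/def2-TZVP//B3LYP-D3(BJ)/def2-SVP. On the two barriers themselves: the blind forecast that the endo path would have the lower barrier holds: the barrier in electronic energy above the separated molecules at ωB97M-V/def2-TZVP//B3LYP-D3(BJ)/def2-SVP in the gas phase on the endo path, 10.3 kcal/mol, is lower than that on the exo path, 13.5 kcal/mol. As for the size of the separation, the blind forecast of 1.8 kcal/mol for the gap by which the endo path would lie below the other, both barriers taken in electronic energy above the separated molecules at ωB97M-V/def2-TZVP//B3LYP-D3(BJ)/def2-SVP in the gas phase, came out 1.4 kcal/mol too small, which counts as a hit.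

Between the two saddle points, the barrier in electronic energy above the separated molecules at ωB97M-V/def2-TZVP//B3LYP-D3(BJ)/def2-SVP in the gas phase of the endo path lies 3.2 kcal/mol below that of the exo path, and on that comparison the endo path is favoured over the exo path, of the paths computed. Turning from the saddle points to the products, the reaction energy in electronic energy between the separate, relaxed molecules of the two sides at ωB97M-V/def2-TZVP//B3LYP-D3(BJ)/def2-SVP in the gas phase on the exo path, -49.8 kcal/mol, and that on the endo path, -49.8 kcal/mol, are about the same.

What of the transition states themselves? Bond orders are Wiberg bond orders in the IAO basis and charges are IAO charges, at B3LYP-D3(BJ)/def2-SVP. As to position along each path, the transition state is early in both paths. Looking at the forming bonds and at the four carbons C1, C5, C9 and C2 that carry them, the two paths are about the same in the mean share of their change in bond order that the two forming bonds have made, the charge on C1, the charge on C5, the charge on C9, the charge on C2 and the synchronicity, all at the transition state. A second pair of barriers stands beside the first, and the barrier in electronic energy above the separated molecules at B3LYP-D3(BJ)/def2-SVP in the gas phase on the endo path, 2.5 kcal/mol, is lower than that on the exo path, 6.4 kcal/mol.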